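What exactly changes between the two molecules of this step, atom by atom?

Start from the drawing, `CC(=O)[N:1]=[S@@:9](c1ccccc1F)[CH2:7][C:3](C)=[CH2:2]>>CC(=O)[N:1]([CH2:2][C:3](C)=[CH2:7])[S:9]c1ccccc1F`, and from the groups at the reacting atoms. N1 bears an acetyl group and is drawn with a double bond to S9. S9 also bears an ortho-fluorophenyl group and the methylene carbon C7. C7 is attached to C3, which carries a methyl group and a double bond to the terminal methylene carbon C2. As drawn, from left to right, this step is a [2,3] rearrangement of an allyl sulfilimine to an N-allyl sulfenamide.

The molecule on the left is the sulfilimine, with its allyl chain attached to sulfur through C7. The molecule on the right is the sulfenamide, with its allyl chain attached to N1 through C2. On the product side, C2-N1 is the new bond, joining the acetyl-bearing nitrogen to the carbon that was the terminal methylene of the reactant. C7-S9 is gone, and C7 is the terminal methylene carbon of the product. Within the chain, C2-C3 drops to a single bond and C3-C7 rises to a double bond. The link between nitrogen and sulfur is drawn double in the reactant and single in the product. S9 is drawn as a stereocentre in the reactant; in the product, with two substituents, it is none.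

The class is one in which one molecule becomes another; everything here is at B3LYP-D3(BJ)/def2-SVP in the gas phase, the geometries and harmonic frequencies too; both reaction energies are taken between the reactant and the product, each at its lowest located minimum, the reactant side's energy being taken off the product side's. This step has an electronic reaction energy of -29.7 kcal/mol; with zero-point energy it stands at -28.7 kcal/mol: a correction of +1.0 kcal/mol. The correction is a change in zero-point energy, the energy that every vibration keeps even at absolute zero: as many molecules leave as entered, and what changes is how stiff the vibrations are. Across all classes, over 17,607 computed steps in which one molecule becomes another (none larger than 26 non-hydrogen atoms), the median of the corrections is 0.0 kcal/mol and four in five fall between -0.9 kcal/mol and +1.9 kcal/mol; where no class is known, the rule by the count of molecules adds nothing to the electronic reaction energy; keep a margin of 1.9 kcal/mol. In this one class 70 steps are counted: median correction +1.1 kcal/mol, four fifths of them between +0.6 kcal/mol and +1.3 kcal/mol; the step told here stands inside that range. On a further step of the class the estimate of the reaction energy with zero-point energy is its electronic reaction energy plus 1.1 kcal/mol, with a margin of 0.5 kcal/mol (how far that range reaches from its median: at least four in five of the counted steps stay within that margin); the margins told here describe the correction's spread, not the reaction energy's accuracy. On this step the rule by the count of molecules adds nothing: -29.7 kcal/mol against -28.7 kcal/mol computed, 1.0 kcal/mol apart, inside the count's margin of 1.9 kcal/mol. The class's rule on this step: -29.7 kcal/mol plus 1.1 kcal/mol gives -28.6 kcal/mol, which lies 0.1 kcal/mol from the computed -28.7 kcal/mol, inside the class's margin of 0.5 kcal/mol; of the two the class's rule lands nearer. Oxidised sulfur needs a larger basis than def2-SVP. B3LYP-D3(BJ)/def2-SVP puts this step's electronic reaction energy too low: on the same geometries ωB97M-V/def2-TZVP gives -23.9 kcal/mol.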